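I begin with what the forecaster could see. It had the two reactants, `[H]/N=[CH:4]\[C:8](=C)C` and `C[C:3](=O)[NH2:7]`. It had the two products, `C=[C:8](C)[C:3](C)=O` and `[H]/N=[CH:4]\[NH2:7]`. It had the list of bonds that change. It saw no energy, no length, no bond order.

I read the structures myself. In the reactants C4 is bonded to C8, and C3 is bonded to N7. In the products C3 is bonded to C8, and N7 is bonded to C4. So C3-C8 forms and N7-C4 forms. C8-C4 breaks and C3-N7 breaks. The reacting atoms are C3, N7, C4 and C8, and they make a ring of four atoms at the transition state. No hydrogen changes its place among these four bonds.

Now the forecast. The forecaster reasoned that two strong bonds would have to be largely given up before the new ones pay back. It thought that a four-centre exchange of this kind would have poor orbital overlap. The forecaster expected some relief from the nitrogen lone pair attacking C4 and from the pi system at C8. Even so, it expected a very costly climb.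

On the balance of the two sides, the forecaster reasoned that what the amide gives up should be roughly repaid in the products. It expected an energy change close to neutral. From that the forecaster inferred that the transition state should be central.

For the lengths, the forecaster thought that carbon migration would be the hard part. It expected C3-C8 to stand well beyond a normal single bond at the saddle point. It pictured nitrogen bridging C3 and C4, and it expected C3-N7 to be clearly stretched from its amide length.

I commit to that picture and turn to the calculation.

Bond orders (Wiberg, IAO basis) and IAO charges are ours, at B3LYP-D3(BJ)/def2-SVP on the geometries of the RGD1 data set. The saddle point and the energies are that set's own: electronic energies at B3LYP-D3/TZVP in the gas phase, each side as the set optimised it, each molecule on its own. The set assigned the saddle point to this reaction with a trained classifier, and it reports no path followed from it at a DFT level.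

I take the geometry of the four-membered ring bond by bond. The optimised saddle point has a C3-C8 distance of 2.10 Å at the transition state. On this new carbon-carbon contact: the forecast of 2.00 Å for C3-C8 was 0.10 Å too short, which counts as a hit. Next I look at the amide bond, and I find a C3-N7 distance of 1.58 Å. The forecast of 1.75 Å for C3-N7 was 0.17 Å too long. The other two sides of the ring are an N7-C4 distance of 1.54 Å and a C8-C4 distance of 1.92 Å.

How far has each bond come? For the two forming bonds, C3-C8 has made 36% of its change in bond order, and N7-C4 has made 69% of its change in bond order. For the two breaking bonds, C8-C4 has made 54% of its change in bond order, and C3-N7 has made 38% of its change in bond order. Over the whole ring, the four forming and breaking bonds have made 49% of their change in bond order on average. As to where the saddle point stands between the two sides, the blind forecast that the transition state would be central holds: the transition state is central.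

Now the energies. Between the two sides the calculation finds a reaction energy of 9.0 kcal/mol. At this level, with each molecule on its own, that is more uphill than the near-neutral change the forecaster expected. The way back has a 72.9 kcal/mol reverse barrier above the separate products. The forward step has an 82.0 kcal/mol barrier above the separate reactants. For this height, the blind forecast of 85.0 kcal/mol for the barrier was 3.0 kcal/mol too high.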